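`CC[N+:9](=[CH2:5])[O-:4].N#C[C:6](C#N)=[CH2:2]`

Two cyano groups sit on C6 and an ethyl group sits on N9 in the step drawn as `CC[N+:9](=[CH2:5])[O-:4].N#C[C:6](C#N)=[CH2:2]>>CC[N:9]1[CH2:5][CH2:2][C:6](C#N)(C#N)[O:4]1`. As drawn, from left to right, this step is a 1,3-dipolar cycloaddition of a nitrone to an alkene. The left side holds two molecules. In `[CH2:5]=[N+:9]([O-:4])CC` the nitrogen N9 bears a formal positive charge; it is doubly bonded to the methylene carbon C5 and singly bonded to O4, which bears a formal negative charge. In `[CH2:2]=[C:6](C#N)C#N` the double bond C2-C6 joins a methylene end, C2, to the carbon that carries the cyano groups. The right side holds one molecule, `CC[N:9]1[CH2:5][CH2:2][C:6](C#N)(C#N)[O:4]1`, with a saturated ring of five atoms in the order N9, C5, C2, C6, O4 and a formal charge on none of its atoms. Two bonds are new on the product side. C5-C2 forms between the two methylene carbons, one from each reactant, and O4-C6 forms between the oxygen of one reactant and the cyano-bearing carbon of the other. The double bonds are what is gone: C5-N9 drops to a single bond and C2-C6 drops to a single bond. For both reaction energies the reactant side's energy is taken off the product side's: a difference between the separate, relaxed molecules of the two sides; the class is one in which two molecules become one; the geometries, the harmonic frequencies and the energies all come from one level, B3LYP-D3(BJ)/def2-SVP in the gas phase. This step's reaction energy is -24.2 kcal/mol in electronic energy and -20.8 kcal/mol with zero-point energy: a correction of +3.4 kcal/mol. Joining two molecules into one turns part of their free motion into vibrations; each vibration holds zero-point energy even at absolute zero, and the product side carries more of that energy. Over all 22,029 computed steps in which two molecules become one, whatever their class, none larger than 28 non-hydrogen atoms, +4.5 kcal/mol is the median correction, and from +3.4 kcal/mol to +5.6 kcal/mol lie four in five; so a step of no known class is estimated by its electronic reaction energy plus 4.5 kcal/mol, with 1.1 kcal/mol as the margin. That margin comes from the classes counted, most of them cycloadditions, and holds less often outside them. +4.2 kcal/mol is the median correction of 494 counted steps of this one class; four in five of them lie from +3.6 kcal/mol to +4.7 kcal/mol; this step's own correction lies under that range. On a further step of the class the estimate of the reaction energy with zero-point energy is its electronic reaction energy plus 4.2 kcal/mol, give or take 0.6 kcal/mol (how far that range reaches from its median); the two margins come from how far the corrections scatter; the error of the level itself is in neither. On this step the coarser rule gives -19.7 kcal/mol against -20.8 kcal/mol computed: 1.1 kcal/mol apart, inside the coarser rule's margin of 1.1 kcal/mol. By the class's rule the estimate is -24.2 kcal/mol plus 4.2 kcal/mol, or -20.0 kcal/mol: a gap of 0.8 kcal/mol to the computed -20.8 kcal/mol, outside that rule's margin of 0.6 kcal/mol; on this step the class's rule is the closer of the two.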